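Bonds to make and break, read off `COc1ccc(/[CH:9]=[CH:1]/[CH2:5][O:7][C:2]#[N:8])cc1>>COc1ccc([C@H:9]([CH:1]=[CH2:5])[N:8]=[C:2]=[O:7])cc1`: N8-C9 forms and O7-C5 breaks. As drawn, from left to right, this step is a [3,3]-sigmatropic rearrangement of an allylic cyanate or thiocyanate to an isocyanate or isothiocyanate.

The reactant is an open three-carbon chain on a benzene ring, with a methoxy group para to the chain. C9 is the benzylic end of that chain: it bears one hydrogen and the aryl ring, and a trans double bond joins it to C1, which bears one hydrogen. C5 is a methylene carbon between C1 and O7. O7 is bonded to C5 and C2, and C2 is triple-bonded to N8, the terminal nitrogen of the cyano group. The cyanate group is therefore tied to the chain through oxygen, at C5, and its nitrogen is bonded to C2 alone. Along the chain, C1, C5, O7 and C2 stand between C9 and N8.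

Four further bonds change their order as drawn. C2-O7 rises to a double bond and N8-C2 drops to a double bond. C5-C1 rises to a double bond and C1-C9 drops to a single bond. At the saddle point the reacting atoms C9, C1, C5, O7, C2 and N8 form a ring of six atoms.

The product `[CH2:5]=[CH:1][C@H:9]([N:8]=[C:2]=[O:7])c1ccc(OC)cc1` has a new carbon-nitrogen bond at C9, which now bears hydrogen, the aryl ring, the isocyanate nitrogen N8 and a vinyl group ending in C5. C9 is drawn as a stereocentre with one configuration. The aryl ring and its methoxy group are untouched.

On geometries from B3LYP-D3(BJ)/def2-SVP throughout: electronic energies in the gas phase, with barriers from the reactant at its lowest located minimum. -2.5 kcal/mol: by so much this step's barrier moves from M06-2X/def2-TZVP, 19.4 kcal/mol, to ωB97M-V/def2-TZVP, 16.9 kcal/mol. For that change the class's median is -2.2 kcal/mol over 165 steps computed alike; eight of ten lie between -2.8 kcal/mol and -1.1 kcal/mol; this step lies inside that span. The barrier at M06-2X/def2-TZVP with the class's median added came within 1.1 kcal/mol of the barrier at ωB97M-V/def2-TZVP in eight of ten or more of these steps: allow for as much on a next step of the class. For this step the sum is 17.2 kcal/mol and the barrier at ωB97M-V/def2-TZVP 16.9 kcal/mol: 0.3 kcal/mol apart, within the allowance; without the median added the miss is 2.5 kcal/mol; this step is itself among the 165 steps counted.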